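Can you walk me through this reaction, from the two starting molecules to the ring it builds?

Gladly. Start at the reactant end of the path, with the two molecules as drawn: the azide `N#CC[N:8]=[N+:3]=[N-:1]` and the ring compound `COC(=O)[C:4]1=[CH:7]C(=O)C=CC1=O`. The whole step reads `N#CC[N:8]=[N+:3]=[N-:1].COC(=O)[C:4]1=[CH:7]C(=O)C=CC1=O>>COC(=O)[C@@:4]12C(=O)C=CC(=O)[C@@H:7]1[N:8](CC#N)[N:3]=[N:1]2`. The step drawn here, read from left to right, is a 1,3-dipolar cycloaddition of an azide to an alkene.

Take the azide. Its three nitrogens form a chain: N8 carries a methylene group with the cyano group on it, N3 in the middle bears the formal plus charge, and N1 at the end bears the formal minus charge.

Now the other partner. Its ring has six atoms, two of them carbonyl carbons. C4 carries the ester group, C7 carries a hydrogen, and these two carbons share a ring double bond. Each of them has a ring carbonyl carbon as a neighbour, and the remaining two ring carbons share a second double bond.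

Compare the two sides of the arrow. Two bonds form, N8-C7 and N1-C4. C7-C4 drops to a single bond, and N8-N3 drops to a single bond too. N3-N1 stands as a double bond in the product as drawn. The product has a new ring of five atoms, three of them nitrogen, fused to the six-membered ring.

The level is B3LYP-D3(BJ)/def2-SVP in the gas phase, the energies are given in electronic energy and a barrier is counted from the complex of the two partners, unless something else is named. By bond order is meant the Wiberg bond order in the IAO basis, by charge the IAO charge.

Keep your eye on the two pairs of atoms that bond to each other. How far apart do N8 and C7 stand, and N1 and C4, on the climb? Once 27% of the stretch of the path in which the bonds change lies behind, the electronic energy at B3LYP-D3(BJ)/def2-SVP in the gas phase has come to 12.3 kcal/mol above the complex of the two partners; N8-C7 measures 2.20 Å (bond order 0.20), N1-C4 measures 2.43 Å (0.14).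

Where does the transition state lie? The transition state lies at 46% of the stretch of the path in which the bonds change. How far have the bond changes come there? Judged by how far the bond changes have come at the transition state, 38% on average (under 40% early, over 60% late), the transition state is early; the per cent of the stretch says where it lies on the way, which is another measure. How high does it stand above the complex? The calculation finds a 15.3 kcal/mol barrier at B3LYP-D3(BJ)/def2-SVP in the gas phase, in electronic energy, above the complex of the two partners. Beside it stands an 18.9 kcal/mol barrier at ωB97M-V/def2-TZVP//B3LYP-D3(BJ)/def2-SVP in the gas phase, in electronic energy, above the complex of the two partners.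

The path runs in one stage.

Look again at N8-C7 and N1-C4, now on the descent. Once 99% of the stretch of the path in which the bonds change lies behind, the electronic energy at B3LYP-D3(BJ)/def2-SVP in the gas phase has come to 7.4 kcal/mol below the complex of the two partners; N8-C7 measures 1.50 Å (bond order 0.92), N1-C4 measures 1.61 Å (0.87). From the point at 99% of that stretch the energy has 4.8 kcal/mol yet to fall to the minimum at the product end of the path. The step has a reaction energy of -12.2 kcal/mol at B3LYP-D3(BJ)/def2-SVP in the gas phase, in electronic energy, between the minima at the two ends of the path.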